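`COC(=O)OC(C)(C)[C:2]#[CH:3].C[S:9][OH:7]`

The bonds at stake are C3-H7, C2-S9 and O7-H7, in `COC(=O)OC(C)(C)[C:2]#[CH:3].C[S:9][OH:7]>>COC(=O)OC(C)(C)[C:2](=[CH2:3])[S@@:9](C)=[O:7]`. Reading the two sides, C3-H7 and C2-S9 form and O7-H7 breaks: the hydrogen H7 passes from O7 to the terminal alkyne carbon C3, sulfur S9 attaches to the inner alkyne carbon C2, C3-C2 drops to a double bond, and S9-O7 rises to a double bond. In the product, S9 carries its methyl group, O7 and C2. The carbon next to C2, with its two methyl groups and its carbonate group, changes none of its bonds. As drawn, from left to right, this step is a syn addition of a sulfenic acid to an alkyne over five centres, giving the vinyl sulfoxide.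

Three questions remain open. How high is the barrier of this step? Does that height stay the same when one kind of energy replaces another? And from which zero does the count begin, given that two molecules have to meet?

As a convention, energies are given in electronic energy at ωB97M-V/def2-TZVP//B3LYP-D3(BJ)/def2-SVP in the gas phase, unless something else is named, and a barrier is counted from the separated molecules. The saddle point of this step carries a barrier in electronic energy above the separated molecules at ωB97M-V/def2-TZVP//B3LYP-D3(BJ)/def2-SVP in the gas phase that comes to 8.8 kcal/mol. The next kind of energy brings in the vibrations at their zero point, and the step then has a barrier in electronic energy with zero-point energy above the separated molecules at ωB97M-V/def2-TZVP//B3LYP-D3(BJ)/def2-SVP in the gas phase that comes to 8.2 kcal/mol. The enthalpy of activation is the heat content of the saddle point minus that of the starting point of the count, at constant pressure. For this step the calculation finds a barrier in enthalpy above the separated molecules at ωB97M-V/def2-TZVP//B3LYP-D3(BJ)/def2-SVP in the gas phase that comes to 7.4 kcal/mol. Free energy comes next, and the harmonic treatment of the vibrations yields a barrier in free energy (harmonic, 1 atm) above the separated molecules at ωB97M-V/def2-TZVP//B3LYP-D3(BJ)/def2-SVP in the gas phase that comes to 21.1 kcal/mol. The treatment of the low modes is the next thing to vary, and the saddle point then has a barrier in free energy (low modes after Grimme, 1 atm) above the separated molecules at ωB97M-V/def2-TZVP//B3LYP-D3(BJ)/def2-SVP in the gas phase that comes to 21.7 kcal/mol. A change of standard state leaves two values to place. The harmonic treatment gives a barrier in free energy (harmonic, 1 M) above the separated molecules at ωB97M-V/def2-TZVP//B3LYP-D3(BJ)/def2-SVP in the gas phase that comes to 19.2 kcal/mol. With the low modes treated apart, the step has a barrier in free energy (low modes after Grimme, 1 M) above the separated molecules at ωB97M-V/def2-TZVP//B3LYP-D3(BJ)/def2-SVP in the gas phase that comes to 19.8 kcal/mol.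

All of these values start from the separated molecules. Yet the two partners also form a complex, and that minimum at the reactant end of the path is a zero of its own. What height does the saddle point have from there? The step has a barrier in electronic energy above the complex of the two partners at ωB97M-V/def2-TZVP//B3LYP-D3(BJ)/def2-SVP in the gas phase that comes to 15.2 kcal/mol. In the free-energy count, the same saddle point has a barrier in free energy (harmonic, 1 M) above the complex of the two partners at ωB97M-V/def2-TZVP//B3LYP-D3(BJ)/def2-SVP in the gas phase that comes to 16.1 kcal/mol. How far apart do the two zeros lie? Counted from the complex of the two partners the barrier in electronic energy at B3LYP-D3(BJ)/def2-SVP in the gas phase is 9.8 kcal/mol higher than counted from the separated molecules. One caution: in a basis of this size each partner borrows the other's basis functions once the two are close, which lowers the complex and the transition state by a few kcal/mol against the separated molecules (basis-set superposition).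

Where does the step lead? The step has a reaction energy of -26.2 kcal/mol in electronic energy between the minima at the two ends of the path at ωB97M-V/def2-TZVP//B3LYP-D3(BJ)/def2-SVP in the gas phase. The path shows a reaction energy of -20.0 kcal/mol in electronic energy between the minima at the two ends of the path at B3LYP-D3(BJ)/def2-SVP in the gas phase.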